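`CS[C@H]1C[C@H:4]2[N:2]=[N:9][C@:1]1(C)[N:5]=[N:8]2`

Look at two bonds in this reaction, C1-N5 and N8-C4: `CS[C@H]1C[C@H:4]2[N:2]=[N:9][C@:1]1(C)[N:5]=[N:8]2>>CS[C@H]1C[CH:4]=[N:2][N:9]=[C:1]1C.[N:8]#[N:5]`. Both of them break. Now read the left side with me. C1, which carries the methyl group, and C4 are joined by three bridges: one through N9 and N2, one through N5 and N8, and a two-carbon bridge with the sulfur substituent on it. What else has to change? C1-N9 rises to a double bond, and C4-N2 rises to a double bond. N2-N9 drops to a single bond. N5-N8 rises to a triple bond, and those two atoms leave as dinitrogen.

As drawn, from left to right, this step is a retro-Diels-Alder loss of dinitrogen from the bicyclic adduct of an azine and an alkene.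

So how high is the barrier, and which number do you quote for it? One saddle point, but what happens to its number when you change the kind of energy, the method or the surroundings? Let us fix our starting convention. What follows is electronic energy at ωB97M-V/def2-TZVP on geometries from B3LYP-D3(BJ)/def2-SVP in the gas phase wherever nothing else is named, with each barrier counted from the reactant at its lowest located minimum.

You begin with a barrier of 11.4 kcal/mol in electronic energy above the reactant at its lowest located minimum at ωB97M-V/def2-TZVP//B3LYP-D3(BJ)/def2-SVP in the gas phase. Now bring in the vibrations at their zero point. You have a barrier of 9.6 kcal/mol in electronic energy with zero-point energy above the reactant at its lowest located minimum at ωB97M-V/def2-TZVP//B3LYP-D3(BJ)/def2-SVP in the gas phase. What about enthalpy? Here you get a barrier of 9.9 kcal/mol in enthalpy above the reactant at its lowest located minimum at ωB97M-V/def2-TZVP//B3LYP-D3(BJ)/def2-SVP in the gas phase. And free energy, with every vibration taken as harmonic? That brings you to a barrier of 9.3 kcal/mol in free energy (harmonic, 1 atm) above the reactant at its lowest located minimum at ωB97M-V/def2-TZVP//B3LYP-D3(BJ)/def2-SVP in the gas phase.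

Low modes can be handled differently: after Grimme, each vibration's entropy lies between that of a harmonic oscillator and that of a free rotor, the softer the vibration the closer to the rotor, while zero-point energy and enthalpy stay harmonic. With that treatment you have a barrier of 9.4 kcal/mol in free energy (low modes after Grimme, 1 atm) above the reactant at its lowest located minimum at ωB97M-V/def2-TZVP//B3LYP-D3(BJ)/def2-SVP in the gas phase.

What happens when the standard state changes? There you find a barrier of 9.3 kcal/mol in free energy (harmonic, 1 M) above the reactant at its lowest located minimum at ωB97M-V/def2-TZVP//B3LYP-D3(BJ)/def2-SVP in the gas phase. Alongside it stands a barrier of 9.4 kcal/mol in free energy (low modes after Grimme, 1 M) above the reactant at its lowest located minimum at ωB97M-V/def2-TZVP//B3LYP-D3(BJ)/def2-SVP in the gas phase.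

Now hold the structures still and change only the method behind the energy. With the saddle point and the minima on both sides kept as optimised at B3LYP-D3(BJ)/def2-SVP, the barrier in electronic energy above the reactant at its lowest located minimum in the gas phase comes to 8.5 kcal/mol at B3LYP-D3(BJ)/def2-SVP, 10.2 kcal/mol at M06-2X/def2-TZVP, 11.8 kcal/mol at ωB97X-D/def2-TZVP and 11.4 kcal/mol at ωB97M-V/def2-TZVP. How far does each step away from the geometry's own method go? Set against B3LYP-D3(BJ)/def2-SVP, M06-2X/def2-TZVP//B3LYP-D3(BJ)/def2-SVP raises the barrier, counted from the reactant at its lowest located minimum, by 1.8 kcal/mol, both in electronic energy in the gas phase. Next, set against B3LYP-D3(BJ)/def2-SVP, ωB97X-D/def2-TZVP//B3LYP-D3(BJ)/def2-SVP raises the barrier, counted from the reactant at its lowest located minimum, by 3.3 kcal/mol, both in electronic energy in the gas phase.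

And the surroundings? Take one solvent, with two continuum models. Going from the gas phase to a conductor-like polarizable continuum model of acetonitrile at B3LYP-D3(BJ)/def2-SVP, in electronic energy, moves the barrier, counted from the reactant at its lowest located minimum, by 0.1 kcal/mol, which counts as about the same. Then, going from the gas phase to the SMD (solvation model based on density) continuum model of acetonitrile at B3LYP-D3(BJ)/def2-SVP, in electronic energy, moves the barrier, counted from the reactant at its lowest located minimum, by 0.6 kcal/mol, which counts as about the same. Now the other solvent. Going from the gas phase to a conductor-like polarizable continuum model of toluene at B3LYP-D3(BJ)/def2-SVP, in electronic energy, moves the barrier, counted from the reactant at its lowest located minimum, by 0.1 kcal/mol, which counts as about the same. Then, going from the gas phase to the SMD (solvation model based on density) continuum model of toluene at B3LYP-D3(BJ)/def2-SVP, in electronic energy, moves the barrier, counted from the reactant at its lowest located minimum, by 0.4 kcal/mol, which counts as about the same.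

Where does the step lead? You arrive at `CS[C@H]1CC=NN=C1C` and `N#N`. The calculation places this end of the path at a reaction energy of -36.7 kcal/mol in electronic energy between the minima at the two ends of the path at B3LYP-D3(BJ)/def2-SVP in the gas phase. Beside it stands a reaction energy of -38.6 kcal/mol in electronic energy between the minima at the two ends of the path at ωB97M-V/def2-TZVP//B3LYP-D3(BJ)/def2-SVP in the gas phase.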